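Q: For `CC(=O)[CH:5]=[N+:4]=[N-:9].COC(=O)O[CH:1]=[C:8](C)C>>COC(=O)O[C@@H:1]1[N:9]=[N:4][C@H:5](C(C)=O)[C:8]1(C)C`, how far does the barrier differ from one level of theory to the next?

A: Start with the bonds. C5-C8 and N9-C1 are the two bonds that have to form, and in the same step C5-N4 and C8-C1 each drop to a single bond. The drawn product holds a ring of five atoms: C1, N9, N4, C5 and C8. As drawn, from left to right, this step is a 1,3-dipolar cycloaddition of a diazo compound to an alkene.

The geometries come from one level: the saddle point and the minima on both sides were optimised at B3LYP-D3(BJ)/def2-SVP, and every other level is a single point on those geometries. So three things are open. How high is the barrier at each level? What is the reaction energy at each? And how far does each barrier lie from the one at the geometry's own level?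

Here the level is B3LYP-D3(BJ)/def2-SVP in the gas phase, energies are told in electronic energy and a barrier is measured from the separated molecules, save where something else is named. The step starts from a barrier that comes to 17.7 kcal/mol in electronic energy above the separated molecules at B3LYP-D3(BJ)/def2-SVP in the gas phase. Its two sides are separated by a reaction energy that comes to -23.1 kcal/mol in electronic energy between the separate, relaxed molecules of the two sides at B3LYP-D3(BJ)/def2-SVP in the gas phase.

Take the basis set first, and ask what comes of the barrier when only the basis set changes. The step now has a barrier that comes to 22.1 kcal/mol in electronic energy above the separated molecules at B3LYP-D3(BJ)/def2-TZVP//B3LYP-D3(BJ)/def2-SVP in the gas phase. Its two sides stand at a reaction energy that comes to -17.1 kcal/mol in electronic energy between the separate, relaxed molecules of the two sides at B3LYP-D3(BJ)/def2-TZVP//B3LYP-D3(BJ)/def2-SVP in the gas phase. In electronic energy in the gas phase, the change from B3LYP-D3(BJ)/def2-SVP to B3LYP-D3(BJ)/def2-TZVP//B3LYP-D3(BJ)/def2-SVP raises the barrier, counted from the separated molecules, by 4.4 kcal/mol.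

The next single point swaps the basis set once again. It yields a barrier that comes to 16.8 kcal/mol in electronic energy above the separated molecules at B3LYP-D3(BJ)/6-31G(d)//B3LYP-D3(BJ)/def2-SVP in the gas phase. Beside that stands a reaction energy that comes to -25.3 kcal/mol in electronic energy between the separate, relaxed molecules of the two sides at B3LYP-D3(BJ)/6-31G(d)//B3LYP-D3(BJ)/def2-SVP in the gas phase. In electronic energy in the gas phase, the change from B3LYP-D3(BJ)/def2-SVP to B3LYP-D3(BJ)/6-31G(d)//B3LYP-D3(BJ)/def2-SVP moves the barrier, counted from the separated molecules, by 0.9 kcal/mol: the two values count as about the same.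

The following level keeps that basis set and leaves out the dispersion term. Here the calculation arrives at a barrier that comes to 27.6 kcal/mol in electronic energy above the separated molecules at B3LYP/6-31G(d)//B3LYP-D3(BJ)/def2-SVP in the gas phase. The step also has a reaction energy that comes to -16.1 kcal/mol in electronic energy between the separate, relaxed molecules of the two sides at B3LYP/6-31G(d)//B3LYP-D3(BJ)/def2-SVP in the gas phase. In electronic energy in the gas phase, the change from B3LYP-D3(BJ)/def2-SVP to B3LYP/6-31G(d)//B3LYP-D3(BJ)/def2-SVP raises the barrier, counted from the separated molecules, by 9.9 kcal/mol.

One more functional remains, taken with two basis sets. The first of these single points delivers a barrier that comes to 21.0 kcal/mol in electronic energy above the separated molecules at ωB97X-D/def2-SVP//B3LYP-D3(BJ)/def2-SVP in the gas phase. Its companion is a reaction energy that comes to -31.6 kcal/mol in electronic energy between the separate, relaxed molecules of the two sides at ωB97X-D/def2-SVP//B3LYP-D3(BJ)/def2-SVP in the gas phase. In electronic energy in the gas phase, the change from B3LYP-D3(BJ)/def2-SVP to ωB97X-D/def2-SVP//B3LYP-D3(BJ)/def2-SVP raises the barrier, counted from the separated molecules, by 3.3 kcal/mol.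

The last single point delivers a barrier that comes to 25.4 kcal/mol in electronic energy above the separated molecules at ωB97X-D/def2-TZVP//B3LYP-D3(BJ)/def2-SVP in the gas phase. Its companion is a reaction energy that comes to -26.0 kcal/mol in electronic energy between the separate, relaxed molecules of the two sides at ωB97X-D/def2-TZVP//B3LYP-D3(BJ)/def2-SVP in the gas phase. In electronic energy in the gas phase, the change from B3LYP-D3(BJ)/def2-SVP to ωB97X-D/def2-TZVP//B3LYP-D3(BJ)/def2-SVP raises the barrier, counted from the separated molecules, by 7.7 kcal/mol.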